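Would the two ring bonds that break in `C[c:1]1[n:5][n:7](C2OCCO2)[c:9](=O)[o:2]1>>C[C:1]#[N+:5][N-:7]C1OCCO1.O=[C:9]=[O:2]` go in step? The forecaster thought they would not. As drawn, from left to right, this step is a loss of carbon dioxide from a 1,3,4-oxadiazol-2(3H)-one to a nitrile imine. The ring holds five atoms, C1, N5, N7, C9 and O2, with a methyl group on C1, a dioxolane ring on N7 and a carbonyl oxygen on C9. C1-O2 and N7-C9 break, so the ring opens in two places.

What would set the two bonds apart? The forecaster reasoned that N7-C9 would give up the delocalisation of the N7 lone pair only reluctantly. It reasoned that stretching C1-O2 would let C1 slide toward a centre stabilised by N5, and that the methyl group would help by donating electron density. The forecaster expected C1-O2 to be the leading bond at the saddle point. It expected N7-C9 to be elongated there but still partly bonded.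

How high would the climb be? The forecaster argued that a stable heterocycle would be giving way to a high-energy dipole, and it guessed the barrier from that contrast. Where would the saddle point lie? The forecaster reasoned that an endothermic change should place it past the midpoint, closer to the separated fragments than to the intact ring. That would make the transition state late.

These are claims about distances, bond orders and energies, and each needs its own number. The opening question is how far C1-O2 has stretched. The optimised structures set a C1-O2 distance of 1.37 Å at the reactant end of the path beside a C1-O2 distance of 2.46 Å at the transition state. The forecast of 2.05 Å for C1-O2 is 0.41 Å shorter than the calculated value.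

And what has happened to the other ring bond at that point? The same path goes from an N7-C9 distance of 1.37 Å at the reactant end of the path to an N7-C9 distance of 1.67 Å at the transition state. The forecast of 1.78 Å for N7-C9 is 0.11 Å longer than the calculated value and counts as a hit.

A distance leaves open how much of each bond remains, and that calls for a second measure. The bond orders are of Wiberg's kind, in the IAO basis and the charges are IAO charges, at B3LYP-D3(BJ)/def2-SVP. The bond order of C1-O2 at the transition state, 0.11, is smaller than that of N7-C9, 0.61. What about the bonds that stay? The saddle point carries a C1-N5 bond order of 2.28 at the transition state, a C9-O2 bond order of 1.60 and an N5-N7 bond order of 1.25.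

Where has the charge gone? The calculation sets O2 with a charge of -0.31 e at the reactant end of the path beside O2 with a charge of -0.52 e at the transition state. At the other end of that bond it sets C1 with a charge of 0.31 e at the reactant end of the path beside C1 with a charge of 0.23 e at the transition state.

Does the path pause anywhere on the way? In the calculation, the path has a single stage, and along the path C1-O2 changes before N7-C9. How far has each bond come at the saddle point? C1-O2 has covered 90% of the way to its product bond order at the transition state, and N7-C9 has covered 47% of the way to its product bond order. On average the two breaking bonds stand at 68% of their change in bond order, and the blind forecast that the transition state would be late holds: the saddle point is late.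

What remains to be known is the cost. What follows is free energy (low modes after Grimme, 1 atm) at ωB97X-D/def2-SVP on geometries from B3LYP-D3(BJ)/def2-SVP in the gas phase wherever nothing else is named, with each barrier counted from the reactant at its lowest located minimum. How far from the reactant do the separated products lie? The calculation yields a reaction energy in free energy (low modes after Grimme, 1 atm) between the separate, relaxed molecules of the two sides at ωB97X-D/def2-SVP//B3LYP-D3(BJ)/def2-SVP in the gas phase that comes to 37.6 kcal/mol. And what does it take to reach the saddle point? The step has a 55.7 kcal/mol barrier in free energy (low modes after Grimme, 1 atm) above the reactant at its lowest located minimum at ωB97X-D/def2-SVP//B3LYP-D3(BJ)/def2-SVP in the gas phase. The blind forecast of 38.0 kcal/mol for the barrier in free energy (low modes after Grimme, 1 atm) above the reactant at its lowest located minimum at ωB97X-D/def2-SVP//B3LYP-D3(BJ)/def2-SVP in the gas phase lies 17.7 kcal/mol under the calculated value. For steps much like this one the more reliable ωB97M-V/def2-TZVP puts the reaction energy about 3 kcal/mol lower than ωB97X-D/def2-SVP does, which would make it about +35 kcal/mol in free energy for this step.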